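`CCO[C:8]1=[C:9](C)[O:10][C:6](=[O:5])[C:1]1=[O:4]`

Let us start with the two bonds that break, O10-C6 and C6-C1, and write the whole step on the board as `CCO[C:8]1=[C:9](C)[O:10][C:6](=[O:5])[C:1]1=[O:4]>>CCO[C:8]([C:9](C)=[O:10])=[C:1]=[O:4].[C-:6]#[O+:5]`. As drawn, from left to right, this step is a loss of carbon monoxide from a furan-2,3-dione to an alpha-oxoketene. On the left we have a ring of five atoms: C1, C6, O10, C9 and C8. C6 carries O5, C1 carries O4, an ethoxy group sits on C8 and a methyl group on C9. With O10-C6 and C6-C1 gone, C6 departs with O5 as `[C-]#[O+]`, drawn with a triple bond. What stays behind is the open chain `CCO[C:8](=[C:1]=[O:4])[C:9](C)=[O:10]`. In that chain O10-C9 rises to a double bond, C1-C8 rises to a double bond, and C8-C9 drops to a single bond.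

So how high is the saddle point between these two ends? When one of us quotes the barrier of this step, which number is meant? And where does the step end?

For everything on the board, energies are given in electronic energy at ωB97M-V/def2-TZVP//B3LYP-D3(BJ)/def2-SVP in the gas phase, unless something else is named, and a barrier is counted from the minimum at the reactant end of the path. For the bare saddle point, the calculation gives a barrier in electronic energy above the minimum at the reactant end of the path at ωB97M-V/def2-TZVP//B3LYP-D3(BJ)/def2-SVP in the gas phase that comes to 32.5 kcal/mol. We carry that number along one kind of energy at a time.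

Zero-point energy comes in next, and we write down a barrier in electronic energy with zero-point energy above the minimum at the reactant end of the path at ωB97M-V/def2-TZVP//B3LYP-D3(BJ)/def2-SVP in the gas phase that comes to 29.4 kcal/mol. Beside it goes a barrier in enthalpy above the minimum at the reactant end of the path at ωB97M-V/def2-TZVP//B3LYP-D3(BJ)/def2-SVP in the gas phase that comes to 30.2 kcal/mol. The next column holds a barrier in free energy (harmonic, 1 atm) above the minimum at the reactant end of the path at ωB97M-V/def2-TZVP//B3LYP-D3(BJ)/def2-SVP in the gas phase that comes to 28.4 kcal/mol.

Now the soft vibrations get a different treatment. The treatment after Grimme gives each vibration an entropy between that of a harmonic oscillator and that of a free rotor, closer to the rotor the softer the vibration, while zero-point energy and enthalpy stay harmonic. On that footing the calculation reaches a barrier in free energy (low modes after Grimme, 1 atm) above the minimum at the reactant end of the path at ωB97M-V/def2-TZVP//B3LYP-D3(BJ)/def2-SVP in the gas phase that comes to 28.6 kcal/mol.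

One change remains, the standard state. The harmonic column then carries a barrier in free energy (harmonic, 1 M) above the minimum at the reactant end of the path at ωB97M-V/def2-TZVP//B3LYP-D3(BJ)/def2-SVP in the gas phase that comes to 28.4 kcal/mol. The column after Grimme carries a barrier in free energy (low modes after Grimme, 1 M) above the minimum at the reactant end of the path at ωB97M-V/def2-TZVP//B3LYP-D3(BJ)/def2-SVP in the gas phase that comes to 28.6 kcal/mol. As a shift on the board, going from electronic energy to free energy (low modes after Grimme, 1 M) at B3LYP-D3(BJ)/def2-SVP in the gas phase lowers the barrier, counted from the minimum at the reactant end of the path, by 3.9 kcal/mol.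

Now the far end of the path. The step ends with a reaction energy in electronic energy between the minima at the two ends of the path at ωB97M-V/def2-TZVP//B3LYP-D3(BJ)/def2-SVP in the gas phase that comes to 19.6 kcal/mol. We also note a reaction energy in electronic energy between the minima at the two ends of the path at B3LYP-D3(BJ)/def2-SVP in the gas phase that comes to 26.3 kcal/mol.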